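Which bonds have to be made and broken here? You read them off the reaction as drawn: `O=[C:9]([N:5]=[N+:7]=[N-:8])[CH2:6]COc1ccccc1>>[N:8]#[N:7].O=[C:9]=[N:5][CH2:6]COc1ccccc1`. The step drawn here, read from left to right, is a Curtius rearrangement.

Start with what is lost. C6-C9 breaks, and N5-N7 breaks, so two bonds go. What takes their place? One new bond, C6-N5, forms. Two more bonds stay in place and change their order: C9-N5 rises to a double bond, and N7-N8 rises to a triple bond.

Now look at the molecule that carries all this. You begin with one species, the acyl azide `[N-:8]=[N+:7]=[N:5][C:9](=O)[CH2:6]COc1ccccc1`. Its three nitrogens form a chain, N5, N7, N8, drawn with a double bond in each link. N7 bears the formal positive charge and N8 the formal negative charge. N5 is the end of the chain that is joined to the carbonyl carbon, C9.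

What sits at C9? Three neighbours: the carbonyl oxygen, N5 and C6. And at C6? Two hydrogens and an unlabelled methylene carbon, which carries an oxygen, and that oxygen bears a phenyl ring, a six-membered ring. You can set that whole tail aside, as none of its bonds changes.

On the right you find two molecules. N7 and N8 make up dinitrogen, `N#N`, with both formal charges gone. The other is the isocyanate `O=[C:9]=[N:5][CH2:6]COc1ccccc1`: C9 now bears its oxygen and N5 through two double bonds, and N5 now bears C6.

Geometries from B3LYP-D3(BJ)/def2-SVP; on them electronic energies in the gas phase, barriers from the reactant at its lowest located minimum. At M06-2X/def2-TZVP this step's barrier is 30.7 kcal/mol, at ωB97M-V/def2-TZVP 27.1 kcal/mol: a move by -3.6 kcal/mol. In its class, 203 steps computed alike, the same change comes to -3.8 kcal/mol in the median and to between -4.3 kcal/mol and -3.4 kcal/mol in eight of ten: this step lies inside that span. For a next step of this class computed alike: add the class's median to the barrier at M06-2X/def2-TZVP and allow for 0.5 kcal/mol: so near the sum came to the barrier at ωB97M-V/def2-TZVP in eight of ten or more of these steps. Held against this step: the sum, 26.9 kcal/mol, lies 0.2 kcal/mol from the barrier at ωB97M-V/def2-TZVP, 27.1 kcal/mol: inside the allowance.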